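Open your notes at `C[N:7]1[CH:6]=[C:1](C(=O)C(F)(F)F)[C:9](=[O:5])[C:3]1=[O:10]` and look at what sits around the reacting atoms. The ring has five members. C3 carries O10 as a carbonyl oxygen and stands between N7 and C9. C9 carries O5 as a second carbonyl oxygen. N7 carries a methyl group, C6 links N7 to C1, and C1 carries the trifluoroacetyl group and is bonded to C9. Here is the reaction as drawn: `C[N:7]1[CH:6]=[C:1](C(=O)C(F)(F)F)[C:9](=[O:5])[C:3]1=[O:10]>>C/[N:7]=[CH:6]/[C:1](C(=O)C(F)(F)F)=[C:9]=[O:5].[C-:3]#[O+:10]`. As drawn, from left to right, this step is a loss of carbon monoxide from a pyrrole-2,3-dione to an imidoylketene.

Which bonds must go? Two bonds break, N7-C3 and C3-C9, and C3 leaves with O10 as carbon monoxide. C3-O10 rises to a triple bond, and in what stays behind, N7-C6 rises to a double bond, C9-C1 rises to a double bond and C1-C6 drops to a single bond.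

What would you predict from the structures alone? One would expect the two breaking bonds to differ. The forecaster reasoned that C3-C9 should be the weaker bond because it joins two acyl carbons. It argued that N7-C3 should have amide character and give way after the ring had opened. The forecaster concluded that C3-C9 would change before N7-C3. It pictured two stages through a single transition state. The forecaster assumed that the step would cost energy overall, so the transition state should lie late. It judged that the barrier would have to pay for breaking an amide bond and an acyl-acyl bond.

Now walk along the path. For the energies, unless something else is named, barriers are counted from the minimum at the reactant end of the path and given in electronic energy, in the gas phase, at B3LYP-D3(BJ)/def2-SVP. For the bonds, bond orders are Wiberg bond orders in the IAO basis. Keep your eye on N7-C3 and C3-C9: at 25% of the stretch of the path in which the bonds change, the electronic energy at B3LYP-D3(BJ)/def2-SVP in the gas phase is 27.2 kcal/mol above the minimum at the reactant end of the path, with N7-C3 at 1.73 Å (bond order 0.69), C3-C9 at 1.87 Å (0.64).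

Where does the transition state lie? 60% of the stretch of the path in which the bonds change lies before the transition state. Now read N7-C3 and C3-C9 again: at 60% of the stretch of the path in which the bonds change, the electronic energy at B3LYP-D3(BJ)/def2-SVP in the gas phase is 39.9 kcal/mol above the minimum at the reactant end of the path, with N7-C3 at 2.18 Å (bond order 0.25), C3-C9 at 2.30 Å (0.23). At 60% of that stretch the path is not yet at its end: the energy there lies 8.3 kcal/mol above the minimum at the product end of the path. The step as a whole comes to a 31.6 kcal/mol reaction energy in electronic energy between the minima at the two ends of the path at B3LYP-D3(BJ)/def2-SVP in the gas phase.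

Do the two bonds change together or one after the other? The blind forecast that C3-C9 would change before N7-C3 along the path stays open: the calculation does not settle it. The forecast that the path would run in two stages does not hold: the path runs in one stage. Turning to the bond orders at the saddle point, the blind forecast that the transition state would be late holds: at the transition state the two breaking bonds stand, on average, at 76% of their change in bond order; under 40% counts as early and over 60% as late, so it is late; the per cent of the stretch measures something else, the place on the way.

How high is the climb? The calculation gives a 37.4 kcal/mol barrier in electronic energy above the minimum at the reactant end of the path at ωB97M-V/def2-TZVP//B3LYP-D3(BJ)/def2-SVP in the gas phase. Beside it stands a 39.9 kcal/mol barrier in electronic energy above the minimum at the reactant end of the path at B3LYP-D3(BJ)/def2-SVP in the gas phase. The blind forecast of 42.0 kcal/mol for the barrier in electronic energy above the minimum at the reactant end of the path at B3LYP-D3(BJ)/def2-SVP in the gas phase was 2.1 kcal/mol too high. This step's reaction energy is better taken from ωB97M-V/def2-TZVP, which on the same geometries gives +23.0 kcal/mol.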